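How high is the climb in this step, and what does its transition state look like: `CC[N:2]=[N+:4]=[N-:8].c1coc(C[C:3]#[CH:9])n1>>CC[n:2]1[n:4][n:8][cH:9][c:3]1Cc1ncco1`?

Start with what the forecaster could see, and what it could not. In front of it lay the drawn structures, the bonds that change, the level and the medium. Hidden from it was every number of the calculation. Let us read the same drawing. As drawn, from left to right, this step is a 1,3-dipolar cycloaddition of an azide to an alkyne. Partner A is `CC[N:2]=[N+:4]=[N-:8]`, which bears N2, N4 and N8, and partner B is `[CH:9]#[C:3]Cc1ncco1`, which bears C3 and C9. N2 carries the ethyl group, N4 sits in the middle of the chain and N8 is its outer end. C3 is the inner carbon of the triple bond and bears the methylene that leads to the oxazole ring, while C9 is the terminal carbon with its hydrogen. N2-C3 and N8-C9 are the two bonds that form. The product holds a new five-membered ring of three nitrogens and two carbons, and the ethyl and oxazolylmethyl groups stand on neighbouring ring atoms.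

Now follow the forecaster's reasoning. The forecaster reasoned that the ethyl group would neither raise nor lower the frontier orbitals of the azide much. It reasoned that the oxazole ring stood too far from the triple bond to conjugate with it. The forecaster concluded that partner B would behave like a plain alkyl-substituted terminal alkyne. The barrier should then sit in the range of unactivated partners with no pairing of donor and acceptor. That barrier would be counted from the complex of the two partners. The forecaster expected N8-C9 to be the shorter forming bond at the transition state. The forecaster reasoned that N2-C3 would stay longer since it joined the two substituted centres. Both forming bonds should lie between van der Waals contact and the ring values of the product. The forecaster pictured the azide bent toward the product geometry, and it concluded that the transition state would be central.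

Let us take the geometry before any energy. The path has a single stage, and the saddle point has a single imaginary frequency of 431i cm-1. N2-C3 makes up 34% of the stretching of the two forming bonds in the imaginary mode, and N8-C9 makes up 66% of the stretching of the two forming bonds in the imaginary mode. The optimised structure has N2-C3 at 2.23 Å at the transition state. The forecast of 2.30 Å for N2-C3 came out 0.07 Å too long, which counts as a hit. The other new bond appears as N8-C9 at 2.12 Å. The forecast of 2.15 Å for N8-C9 came out 0.03 Å too long, which counts as a hit. For scale, the finished ring has N2-C3 at 1.36 Å at the product end of the path and N8-C9 at 1.36 Å.

Next comes a second measure of the bonds. By bond order is meant the Wiberg bond order in the IAO basis, by charge the IAO charge, at B3LYP-D3(BJ)/def2-SVP. The two new contacts show N2-C3 with a bond order of 0.26 at the transition state and N8-C9 with a bond order of 0.33. The bonds already present in the partners stand as N2-N4 with a bond order of 1.48, N4-N8 with a bond order of 2.08 and C3-C9 with a bond order of 2.54. N2-C3 stands at 21% of its change in bond order, and N8-C9 stands at 24% of its change in bond order. At the transition state, N8-C9 and N2-C3 are about equally far along. On average the two forming bonds stand at 22% of their change in bond order at the transition state. The blind forecast that the transition state would be central does not hold: this is an early transition state.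

Look at the charges next, each atom in the reactant beside the same atom at the saddle point. For N2 the pair is -0.30 e on N2 at the reactant end of the path and -0.22 e on N2 at the transition state. For N8 the pair is -0.21 e on N8 at the reactant end of the path and -0.17 e on N8 at the transition state. Across the two partners the calculation places a net charge of -0.02 e on partner A at the transition state and a net charge of 0.02 e on partner B at the transition state. Two pairings of frontier orbitals are possible, one in each direction, and the gap from the HOMO of partner A to the LUMO of partner B at B3LYP-D3(BJ)/def2-SVP, 6.7 eV, is larger than the gap from the HOMO of partner B to the LUMO of partner A at B3LYP-D3(BJ)/def2-SVP, 6.2 eV.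

Now the energies. The setting, unless another is named: electronic energy, ωB97M-V/def2-TZVP//B3LYP-D3(BJ)/def2-SVP, the gas phase, with a barrier measured from the complex of the two partners. Deforming each partner to its shape at the transition state has a price, and the electronic distortion energy of partner A at B3LYP-D3(BJ)/def2-SVP in the gas phase, 18.4 kcal/mol, is larger than that of partner B, 8.4 kcal/mol. Against this price stands an electronic interaction energy of -16.5 kcal/mol between the two distorted partners at the transition state at B3LYP-D3(BJ)/def2-SVP in the gas phase. Over the whole step there is a reaction energy that comes to -72.3 kcal/mol in electronic energy between the minima at the two ends of the path at ωB97M-V/def2-TZVP//B3LYP-D3(BJ)/def2-SVP in the gas phase. For the climb itself, one figure is a 10.2 kcal/mol barrier in electronic energy above the separated molecules at B3LYP-D3(BJ)/def2-SVP in the gas phase. The figure your question asks about is a 22.7 kcal/mol barrier in electronic energy above the complex of the two partners at ωB97M-V/def2-TZVP//B3LYP-D3(BJ)/def2-SVP in the gas phase. The blind forecast of 28.0 kcal/mol for the barrier in electronic energy above the complex of the two partners at ωB97M-V/def2-TZVP//B3LYP-D3(BJ)/def2-SVP in the gas phase came out 5.3 kcal/mol too high.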